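`C[SiH:7](C)[O:8]/[CH:2]=[CH:9]\[C:1](c1ccc(F)cc1)=[O:3]`

Notes to self on this one, structures first. Si7 carries two methyl groups and one hydrogen, and it sits on O8. O8 is bonded to C2, a vinylic carbon with one hydrogen. C1 is a carbonyl carbon: it carries O3 and a para-fluorophenyl group, and it is joined to C9, the other vinylic carbon, which also bears one hydrogen. Reactant and product as drawn, labels on: `C[SiH:7](C)[O:8]/[CH:2]=[CH:9]\[C:1](c1ccc(F)cc1)=[O:3]>>C[SiH:7](C)[O:3]/[C:1](c1ccc(F)cc1)=[CH:9]\[CH:2]=[O:8]`. As drawn, from left to right, this step is a 1,5-shift of a silyl group between the two oxygens of a silyl enol ether of a 1,3-dicarbonyl compound.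

Read the left side as one chain: Si7, O8, C2, C9, C1, O3. Across the drawn double bond between C2 and C9, O8 and C1 stand on the same side. O3 is bonded to C1 alone, and it is the oxygen that takes up the silicon. The O3-Si7 bond forms and the O8-Si7 bond breaks; the silicon moves from O8 to O3 with its two methyl groups and its hydrogen still attached. In the same step, the four bonds of the chain between the two oxygens change order. C9-C2 drops to a single bond and C1-C9 rises to a double bond. O3-C1 drops to a single bond and C2-O8 rises to a double bond.

New on the right: an aldehyde at C2, which now bears O8 as its carbonyl oxygen beside its hydrogen, and a silyloxy oxygen on C1, beside the para-fluorophenyl group. Across the new double bond, O3 and C2 stand on the same side.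

The geometries come from B3LYP-D3(BJ)/def2-SVP; the barriers, electronic energies in the gas phase, count from the reactant at its lowest located minimum. Between B3LYP-D3(BJ)/def2-SVP and B3LYP-D3(BJ)/def2-TZVP this step's barrier moves by +0.7 kcal/mol: from 7.4 kcal/mol to 8.1 kcal/mol. The class's own record, 106 steps computed alike: a median move of +0.7 kcal/mol, eight of ten from +0.2 kcal/mol to +1.4 kcal/mol: this step lies inside that span. In eight of ten or more of these steps the class's median, added to the barrier at B3LYP-D3(BJ)/def2-SVP, gave the barrier at B3LYP-D3(BJ)/def2-TZVP to within 0.7 kcal/mol: on a next step of the class computed alike allow for that much. On this step itself 7.4 kcal/mol with the median added gives 8.1 kcal/mol, 0.0 kcal/mol from the 8.1 kcal/mol at B3LYP-D3(BJ)/def2-TZVP: within that allowance; with nothing added the two barriers lie 0.7 kcal/mol apart; this step is one of the 106 steps counted.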